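Question: in the reaction `C/[N:7]=[N+:5](\C)[N-:8]C1CC1.C1C[CH:4]=[CH:6]O1>>C[N:7]1[N:5](C)[N:8](C2CC2)[C@@H:6]2OCC[C@H:4]12`, which bonds change, and how far does the computed barrier of this step depend on the way it is calculated?

In the azimine `C/[N:7]=[N+:5](\C)[N-:8]C1CC1`, a chain of three nitrogens, the end atom N7 carries a methyl group, the central atom N5 carries another methyl group and the formal positive charge, and the other end atom N8 carries a cyclopropyl group and the formal negative charge. N7 and N5 are joined by a double bond, N5 and N8 by a single bond. The alkene `C1C[CH:4]=[CH:6]O1` is a five-membered ring of four carbons and one oxygen, with its double bond between C4 and C6. C6 bears one hydrogen and the ring oxygen; C4 bears one hydrogen and a ring methylene group. The step drawn here, read from left to right, is a 1,3-dipolar cycloaddition of an azimine to an alkene.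

The two end atoms of the nitrogen chain are the ones that bond to the alkene. N7 bonds to C4: N7-C4 forms. N8 bonds to C6: N8-C6 forms. N7-N5 drops to a single bond, and C4-C6 drops to a single bond. N5-N8 is drawn as a single bond on both sides of the arrow. At the saddle point the reacting atoms form a ring of five atoms, and the shape of this transition state is endo. The product has a new five-membered ring of three nitrogens and two carbons, fused to the oxygen ring along C4-C6. In it the formal charges are gone, C6 bears N8 and the ring oxygen, and C4 bears N7 and the ring methylene group.

Geometries from B3LYP-D3(BJ)/def2-SVP; on them electronic energies in the gas phase, barriers from the separated molecules. Between B3LYP-D3(BJ)/def2-SVP and B3LYP-D3(BJ)/def2-TZVP this step's barrier moves by +5.0 kcal/mol: from 14.3 kcal/mol to 19.3 kcal/mol. The class's own record, 154 steps computed alike: a median move of +6.4 kcal/mol, eight of ten from +4.5 kcal/mol to +7.8 kcal/mol: this step lies inside that span. What to allow for on a next step of this class computed alike: 1.9 kcal/mol around the barrier at B3LYP-D3(BJ)/def2-SVP with the class's median added, as in eight of ten or more of these steps. This step's own sum, 20.7 kcal/mol, misses its barrier at B3LYP-D3(BJ)/def2-TZVP by 1.4 kcal/mol: within the allowance.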